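Exam question: which bonds are made and which are broken in the step `F[C:3]F.CN(C)C(=O)[C:7](C)=[CH2:6]>>CN(C)C(=O)[C@@:7]1(C)[C:3](F)(F)[CH2:6]1`, and what is its reaction energy?

The step drawn here, read from left to right, is an addition of a singlet carbene to an alkene (cyclopropanation).

C3-C6 and C3-C7 are the two bonds that have to be made, and both new bonds start from one atom, C3. The bond between the two other reacting atoms is the one that changes on the alkene side: C6-C7 drops to a single bond. No pair of labelled atoms that is bonded on the left comes apart on the right.

The left side holds two separate molecules. The first is difluorocarbene, `F[C:3]F`: C3 carries two fluorine atoms and, as drawn, has those two bonds alone. The second is an amide with a carbon-carbon double bond, `CN(C)C(=O)[C:7](C)=[CH2:6]`. Its C6 is a methylene end with two hydrogens. Its C7 is the substituted end, bearing a methyl group and the carbonyl carbon of the dimethylamide group.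

The right side holds one molecule, `CN(C)C(=O)[C@]1(C)CC1(F)F`, which contains a three-membered carbon ring. In its labelled form, `CN(C)C(=O)[C@@:7]1(C)[C:3](F)(F)[CH2:6]1`, C3 has four bonds where the left side shows two. C7 is drawn there as a stereocentre with a defined configuration, and the left side shows none at that atom.

Each reaction energy is the difference between the separate, relaxed molecules of the two sides: what the product side has, less what the reactant side has; geometries, harmonic frequencies and energies are all computed at B3LYP-D3(BJ)/def2-SVP in the gas phase; throughout this class two molecules become one; 298.15 K, every species an ideal gas at 1 atm. In electronic energy the reaction energy is -57.1 kcal/mol, in free energy -40.5 kcal/mol: this step's correction comes to +16.6 kcal/mol. The entropy term alone comes to +13.6 kcal/mol: the product is one molecule where two moved and turned freely, and that motion is now vibration; zero-point energy and thermal enthalpy make up the other +3.0 kcal/mol of the correction. Over 22,021 computed steps of every class in which two molecules become one (up to 28 non-hydrogen atoms), the median correction is +18.1 kcal/mol, four in five from +16.1 kcal/mol to +19.7 kcal/mol; so a step of no known class is estimated by its electronic reaction energy plus 18.1 kcal/mol, with 2.0 kcal/mol as the margin. That margin comes from the classes counted, most of them cycloadditions, and does not hold for every class: many steps that join two molecules add only about 15 kcal/mol. Counting this class alone, 134 steps give a median correction of +16.7 kcal/mol, four in five between +16.1 kcal/mol and +17.2 kcal/mol; this step's own correction lies inside that range. The class's rule gives a further step's reaction energy in free energy as its electronic reaction energy plus 16.7 kcal/mol, give or take 0.6 kcal/mol, as far as that range reaches from the median; the margins told here describe the correction's spread, not the reaction energy's accuracy. The coarser rule, worked on this step, gives -39.0 kcal/mol where the calculation has -40.5 kcal/mol: 1.5 kcal/mol apart, inside the coarser rule's margin of 2.0 kcal/mol. The class's rule yields -57.1 kcal/mol plus 16.7 kcal/mol, that is -40.4 kcal/mol, and leaves 0.1 kcal/mol to the computed -40.5 kcal/mol: inside the class's margin of 0.6 kcal/mol; here the class's rule comes nearer.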